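Where does a hydrogen of the methyl group in `C=C(Br)/C=C\C=C/C` land: on the methylene end of the chain, or on a carbon inside it? Before that can be answered, the atoms need names, and `Br[C:10](=[CH2:4])/[CH:2]=[CH:1]\[CH:7]=[CH:5]/[CH3:11]` supplies them. C11 is the methyl carbon and carries H11, the hydrogen in question. C11 is joined to C5, C5 is double-bonded to C7, C7 is joined to C1, C1 is double-bonded to C2, C2 is joined to C10, and C10 holds the bromine and is double-bonded to the methylene carbon C4.

The one-seven hydrogen shift is drawn as `Br[C:10](=[CH2:4])/[CH:2]=[CH:1]\[CH:7]=[CH:5]/[CH3:11]>>Br/[C:10]([CH3:4])=[CH:2]/[CH:1]=[CH:7]\[CH:5]=[CH2:11]`. Here H11-C11 breaks and H11-C4 forms. C11-C5, C7-C1 and C2-C10 each rise to a double bond, and C5-C7, C1-C2 and C10-C4 each drop to a single bond. The product is `C=C/C=C\C=C(/C)Br`, with a new methyl group on the carbon that bears bromine.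

The one-five hydrogen shift is drawn as `C=C(Br)/[CH:2]=[CH:1]\[CH:7]=[CH:5]/[CH3:11]>>C=C(Br)[CH2:2]/[CH:1]=[CH:7]\[CH:5]=[CH2:11]`. The same H11-C11 breaks, but now H11-C2 forms. C11-C5 and C7-C1 rise to a double bond, C5-C7 and C1-C2 drop to a single bond, and the carbon bearing bromine keeps its double bond to the methylene end. The product is `C=C/C=C\CC(=C)Br`.

The drawings name the bonds at stake and stop there. Three things remain open. How far have the moving bonds come at each transition state? How high does each barrier stand? And what separates the two transition states?

For any talk of how far a bond has changed, bond orders are Wiberg bond orders in the IAO basis, at B3LYP-D3(BJ)/def2-SVP. At the saddle point of the one-seven shift, where does H11 stand between its two carbons? The optimised structure has H11-C4 at 1.37 Å and H11-C11 at 1.36 Å at the transition state of the one-seven hydrogen shift to EZ-alkenes path. The same question goes to the one-five shift, whose optimised structure has H11-C2 at 1.46 Å and H11-C11 at 1.42 Å at the transition state of the one-five hydrogen shift to Z-alkene path.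

How high do the barriers stand, then? Throughout, energies are given in electronic energy at ωB97M-V/def2-TZVP//B3LYP-D3(BJ)/def2-SVP in the gas phase and a barrier is counted from the reactant at its lowest located minimum, unless something else is named. In the calculation, going from the one-seven hydrogen shift to EZ-alkenes path to the one-five hydrogen shift to Z-alkene path raises the barrier in electronic energy above the reactant at its lowest located minimum at ωB97M-V/def2-TZVP//B3LYP-D3(BJ)/def2-SVP in the gas phase by 13.7 kcal/mol, from 25.9 kcal/mol to 39.6 kcal/mol. The one-seven hydrogen shift to EZ-alkenes path is favoured over the one-five hydrogen shift to Z-alkene path, of the paths computed.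

A gap names no origin. The transition states need a second look, one question at a time. Is the bond that both paths break stretched alike? H11-C11 at the transition state of the one-seven hydrogen shift to EZ-alkenes path, 1.36 Å, is shorter than that bond at the transition state of the one-five hydrogen shift to Z-alkene path, 1.42 Å. Does H11 sit evenly between its two carbons on the one-seven path? H11-C4 at the transition state of the one-seven hydrogen shift to EZ-alkenes path, 1.37 Å, and H11-C11, 1.36 Å, are about the same, and H11-C11 and H11-C4 are about equally far along at the transition state of the one-seven hydrogen shift to EZ-alkenes path. On the one-five path, H11-C2 at the transition state of the one-five hydrogen shift to Z-alkene path, 1.46 Å, is longer than H11-C11, 1.42 Å, and at the transition state of the one-five hydrogen shift to Z-alkene path, H11-C11 and H11-C2 are about equally far along.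

Where along each path does the transition state lie? The transition state is central in both paths. How do the two compare in overall progress and in the balance between the moving bonds? The two paths are about the same in the mean share of their change in bond order that the two forming and breaking bonds have made and the synchronicity, all at the transition state.

What of the ends of the paths? Each product can be set against the reactant, and the reaction energy in electronic energy between the reactant and the product, each at its lowest located minimum at ωB97M-V/def2-TZVP//B3LYP-D3(BJ)/def2-SVP in the gas phase on the one-five hydrogen shift to Z-alkene path, 1.9 kcal/mol, is higher than that on the one-seven hydrogen shift to EZ-alkenes path, -3.2 kcal/mol.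

One question is left: what does the method behind the geometries give for the same two barriers? The barrier in electronic energy above the reactant at its lowest located minimum at B3LYP-D3(BJ)/def2-SVP in the gas phase on the one-seven hydrogen shift to EZ-alkenes path, 18.9 kcal/mol, is lower than that on the one-five hydrogen shift to Z-alkene path, 37.4 kcal/mol.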